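`Fc1cc(F)c[n:9]c1.Clc1ccc([C:2](=[O:8])[O:3][OH:6])cc1`

Bonds to make and break, at the named atoms N9, O6, O3, H6 and O8: `Fc1cc(F)c[n:9]c1.Clc1ccc([C:2](=[O:8])[O:3][OH:6])cc1>>Fc1cc(F)c[n+:9]([O-:6])c1.Clc1ccc([C:2]([OH:8])=[O:3])cc1`. As drawn, from left to right, this step is an oxidation of a pyridine at nitrogen to its N-oxide by a peracid. N9-O6 and H6-O8 have to be made; O6-H6 and O6-O3 have to be broken. Two neutral molecules stand on the left. One is a six-membered ring with N9 as its one nitrogen and fluorine on two ring carbons; each of those carbons is separated from N9 by one ring carbon bearing hydrogen. N9 has no formal charge here. The other is the peracid: a benzene ring with chlorine opposite the ring carbon that bears C2, while C2 holds O8 by a double bond and O3 by a single bond. O3 is the inner oxygen of the peroxide link, and O6 is the outer one, capped by H6. On the right, the fluorinated ring has O6 on N9 by a single bond, with a formal plus charge on N9 and a formal minus charge on O6, which leaves that molecule neutral overall. The second product is a carboxylic acid on the chlorinated ring, with the former H6 now on O8. C2-O8 drops to a single bond and O3-C2 rises to a double bond, so O8 is the hydroxyl oxygen of the acid and O3 its carbonyl oxygen. O6 is the one heavy atom that passes from one molecule to the other: the peracid has three oxygens, the acid two, the ring product one. Everything here is at B3LYP-D3(BJ)/def2-SVP in the gas phase, the geometries and harmonic frequencies too; the class is one in which two molecules become two others; both reaction energies are taken between the separate, relaxed molecules of the two sides, the reactant side's energy being taken off the product side's; for the free energies every species is an ideal gas at 1 atm and 298.15 K; the entropy term is minus the temperature times the change of entropy, product side less reactant side, a plus sign for entropy lost. The correction of this step is +1.1 kcal/mol: its reaction energy is -24.6 kcal/mol in electronic energy and -23.5 kcal/mol in free energy. As many molecules come out as went in, so free motion is neither won nor lost to speak of: the entropy term alone comes to +0.6 kcal/mol; zero-point energy and thermal enthalpy account for the other +0.5 kcal/mol of the correction. Over all 2,488 computed steps in which two molecules become two others, whatever their class, none larger than 24 non-hydrogen atoms, the corrections centre on a median of +1.9 kcal/mol, with four in five between -0.1 kcal/mol and +3.9 kcal/mol; so the rule by the count of molecules reads, for a step of no known class: its electronic reaction energy unchanged, with 3.9 kcal/mol as the margin. A step run backwards has the opposite correction, though, so that estimate holds only for steps like those counted. In this class by itself 58 steps are counted: a median correction of +1.0 kcal/mol, with four in five from +0.8 kcal/mol to +1.7 kcal/mol; this step lies inside that range. On a further step of the class the estimate of the reaction energy in free energy is its electronic reaction energy plus 1.0 kcal/mol, with a margin of 0.7 kcal/mol, and at least four in five of the counted corrections lie that near the median; neither margin says how accurate a reaction energy is at this level: each measures the spread of the correction; a class whose margin is over half of its median (0.7 kcal/mol on 1.0 kcal/mol) settles the correction's sign in four cases of five and leaves its size between +0.8 kcal/mol and +1.7 kcal/mol: the sign carries over, the amount does not. Here the rule by the count of molecules leaves -24.6 kcal/mol as it stands, and the calculation gives -23.5 kcal/mol: a gap of 1.1 kcal/mol, inside that rule's margin of 3.9 kcal/mol. With the class's median instead, -24.6 kcal/mol plus 1.0 kcal/mol makes -23.6 kcal/mol, 0.1 kcal/mol away from the computed -23.5 kcal/mol, inside the class's margin of 0.7 kcal/mol; here the class's rule comes nearer.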